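The first thought comes on seeing this drawing: `c1ccc(cc1)-n1c(n(C)c(C)c(N([C:7](=[O:8])[O:4][C:2](C)([CH3:1])C)CC(C)C)c1=O)=O>>O=c1c(c(C)n(c(n1-c1ccccc1)=O)C)N(CC(C)C)[C:7](=[O:4])[OH:8].C[C:2](=[CH2:1])C`. This is a loss of isobutene from a tert-butyl carbamate. The forecaster pictured one concerted event with O8 reaching back for H1. It reasoned that O4-C2 would stretch well ahead of the hydrogen transfer. The forecaster pictured a transition state like a tight ion pair, with a carbocation-like fragment sitting on a carbamate-like anion. It thought that the three carbon substituents at C2 would stabilize that positive charge.

The forecaster judged that the nitrogen lone pair would make O8 slightly more basic. It reasoned that the uracil ring would compete for that lone pair and would stabilize the departing negative charge. The forecaster concluded that these effects would partly cancel. It expected a barrier close to that of ordinary tert-butyl esters and carbamates. The forecaster thought that in the gas phase nothing would support the charge separation, and that the barrier would get no relief there.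

For O4-C2 the forecaster expected a great extension, as nearly ionic cleavage would demand. It reasoned that the proton should sit roughly central in its transfer and somewhat nearer the basic oxygen.

The carbamate nitrogen in the reactant carries an isobutyl group and a six-membered ring with two carbonyl groups and a phenyl group on one ring nitrogen. As drawn, O8-H1 forms, O4-C2 breaks and C1-H1 breaks, while C7-O8 becomes a single bond, C7-O4 rises to a double bond and C2-C1 turns into a double bond.

Behind the energies and structures stands a neural network potential, OrbMol v2. The potential imitates ωB97M-V in def2-TZVPD. The electronic energies were corrected by a small network trained on similar steps at the potential's target DFT level. Counting starts at the minimum at the start of the path, with gas-phase electronic energy. For the height of this step, the calculation returns a barrier that comes to 42.4 kcal/mol. The blind forecast of 41.0 kcal/mol for the barrier came out 1.4 kcal/mol too low. The energy balance of the step is a reaction energy that comes to 12.7 kcal/mol from start to end of the path, with the products still together as one complex. The barrier belongs to one starting conformer.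

Now the bonds at the saddle point. The Wiberg bond orders were taken from GFN2-xTB. Around H1 the computation finds a bond order of 0.53 for C1-H1 at the transition state and a bond order of 0.30 for O8-H1. At C7 the saddle point carries a bond order of 1.43 for C7-O4 and a bond order of 1.33 for C7-O8. At C2 the structure has a bond order of 0.21 for O4-C2 and a bond order of 1.37 for C2-C1.

Next come the lengths. The reactant has C1-H1 measuring 1.09 Å in the path's first minimum and O4-C2 at 1.47 Å at the reactant end. The saddle point has a C1-H1 distance of 1.27 Å in the transition state and O4-C2 at 2.17 Å at the transition state. The guess of 2.40 Å for O4-C2 turned out 0.23 Å too long. The product carries O8-H1 of length 0.98 Å at the product end of the path. The computed saddle point shows an O8-H1 distance of 1.38 Å. The forecast of 1.30 Å for O8-H1 came out 0.08 Å too short. The guess that the proton would sit somewhat nearer the oxygen did not hold, as H1 is nearer C1 at the saddle point. Zero-point energy is left out of the electronic energies, and a hydrogen moves in this step.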